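I start with what the forecaster could see. It had the two structures, the list of bonds that change, and nothing from any calculation. No length, no energy, no frequency.

The reactant is `C/[N:1]=[C:9](\C)[C:7](C)(N)[OH:6]`. C7 carries a methyl group, an amino group and the hydroxyl oxygen O6. Next to it sits C9, drawn with a double bond to N1. The product is `C[N:1]1[C:9](C)([OH:6])[C:7]1(C)N`. I read off the changes. C7-N1 forms. C9-O6 forms. C7-O6 breaks. C9-N1 drops to a single bond. N1, C9 and C7 end up in a ring of three atoms. The hydroxyl group has crossed from C7 to C9. The reacting atoms N1, C9, C7 and O6 form a ring of four at the transition state.

Now the forecaster's reasoning. The forecaster pictured the oxygen passing through a bridged position between C7 and C9. It reasoned that such a position would demand long, weak partial bonds to both carbons. It also reasoned that the pi bond of the imine would have to be given up while a three-membered ring is built. The forecaster expected the amino group and the methyl groups to trim the cost only a little, so the barrier should stay high. The forecaster judged that the step would run markedly uphill. From that it expected a late transition state, with the oxygen already closer to C9 than to C7. The breaking bond to oxygen should therefore be the longer of the two, and the forming one should be somewhat shorter.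

Next, the geometry. The saddle point of the calculation shows lengths of 2.32 Å for C7-N1 and 1.66 Å for C9-O6 and 2.21 Å for C7-O6 at the transition state. It carries a single imaginary frequency of 334i cm-1. For reference, the calculation gives C7-O6 measuring 1.44 Å at the reactant end of the path. It also gives C9-O6 measuring 1.40 Å at the product end of the path.

How far has each bond come? A convention is needed here: by bond order is meant the Wiberg bond order in the IAO basis, by charge the IAO charge, at B3LYP-D3(BJ)/def2-SVP. The calculation finds that C7-O6 has made 85% of its change in bond order at the transition state, and C9-O6 has made 56% of its change in bond order. Ring closure is the remaining question: C7-N1 has made 8% of its change in bond order. And over the set, on average the three forming and breaking bonds stand at 50% of their change in bond order.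

Now the energy. One convention again: unless something else is named, an energy here is an electronic energy at ωB97M-V/def2-TZVP on geometries from B3LYP-D3(BJ)/def2-SVP in the gas phase, and a barrier is counted from the minimum at the reactant end of the path. The calculation gives a 52.6 kcal/mol barrier in electronic energy above the minimum at the reactant end of the path at ωB97M-V/def2-TZVP//B3LYP-D3(BJ)/def2-SVP in the gas phase. For the step as a whole it gives a reaction energy of 14.6 kcal/mol in electronic energy between the minima at the two ends of the path at ωB97M-V/def2-TZVP//B3LYP-D3(BJ)/def2-SVP in the gas phase.

I go through the guesses one by one. On the height: the blind forecast of 50.0 kcal/mol for the barrier in electronic energy above the minimum at the reactant end of the path at ωB97M-V/def2-TZVP//B3LYP-D3(BJ)/def2-SVP in the gas phase came out 2.6 kcal/mol too low. On the forming bond to oxygen: the blind forecast of 1.85 Å for C9-O6 at the transition state came out 0.19 Å too long. On the breaking bond to oxygen: the forecast of 2.05 Å for C7-O6 came out 0.16 Å too short. On the place of the saddle point along the path: the blind forecast that the transition state would be late does not hold: the transition state is central.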